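Look at the reactant, `C[C@:2]12[CH:5]=[CH:7][C@H:6]([CH2:10][CH2:3]1)[C:11](C#N)=[C:8]2C#N`, and read off what sits on the atoms that matter. C2 carries a methyl group and C6 a hydrogen, and these two bridgehead carbons are joined by three bridges. In one bridge, C8 stands next to C2 and C11 next to C6; each bears a cyano group, and the two are joined by a double bond. The second bridge has the double bond between C5 and C7, with a hydrogen on each. The third is made of two methylene carbons, C3 and C10.

Now see the whole step: `C[C@:2]12[CH:5]=[CH:7][C@H:6]([CH2:10][CH2:3]1)[C:11](C#N)=[C:8]2C#N>>C[c:2]1[cH:5][cH:7][cH:6][c:11](C#N)[c:8]1C#N.[CH2:10]=[CH2:3]`. As drawn, from left to right, this step is a retro-Diels-Alder loss of an alkene from a bicyclooctadiene to an arene.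

Which bonds have to go? C2-C3 breaks, C6-C10 breaks, and C10-C3 rises to a double bond. The two methylene carbons leave as ethene, `C=C`. The six carbons C2, C5, C7, C6, C11 and C8 stay as a ring in `Cc1cccc(C#N)c1C#N`, which keeps the methyl group and both cyano groups.

Where do the structures of this path come from? The saddle point and the minima on both sides were optimised at B3LYP-D3(BJ)/def2-SVP, and every other level here is a single point on those geometries. So you have two questions to keep open. How high is the barrier at each level, and how far does that number differ from level to level? And what does the reaction energy come to at each of them?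

Here the level is B3LYP-D3(BJ)/def2-SVP in the gas phase, energies are told in electronic energy and a barrier is measured from the reactant at its lowest located minimum, save where something else is named. Take the shifts one at a time, starting with the first single point. From B3LYP-D3(BJ)/def2-SVP to M06-2X/6-311+G(d,p)//B3LYP-D3(BJ)/def2-SVP the barrier, counted from the reactant at its lowest located minimum, rises by 3.8 kcal/mol; both barriers are in electronic energy in the gas phase. Next, from B3LYP-D3(BJ)/def2-SVP to M06-2X/def2-TZVP//B3LYP-D3(BJ)/def2-SVP the barrier, counted from the reactant at its lowest located minimum, rises by 3.2 kcal/mol; both barriers are in electronic energy in the gas phase. For the third single point, from B3LYP-D3(BJ)/def2-SVP to ωB97M-V/def2-TZVP//B3LYP-D3(BJ)/def2-SVP the barrier, counted from the reactant at its lowest located minimum, rises by 6.4 kcal/mol; both barriers are in electronic energy in the gas phase. And for the fourth, from B3LYP-D3(BJ)/def2-SVP to ωB97X-D/6-311+G(d,p)//B3LYP-D3(BJ)/def2-SVP the barrier, counted from the reactant at its lowest located minimum, rises by 7.0 kcal/mol; both barriers are in electronic energy in the gas phase.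

So what are the barriers themselves? Starting from the level of the geometry and keeping the same order, the barrier in electronic energy above the reactant at its lowest located minimum in the gas phase, always with the saddle point and the minima on both sides as optimised at B3LYP-D3(BJ)/def2-SVP, comes to 29.0 kcal/mol at B3LYP-D3(BJ)/def2-SVP, 32.8 kcal/mol at M06-2X/6-311+G(d,p), 32.2 kcal/mol at M06-2X/def2-TZVP, 35.4 kcal/mol at ωB97M-V/def2-TZVP and 36.0 kcal/mol at ωB97X-D/6-311+G(d,p).

Now the reaction energy, the last open question. The calculation has a reaction energy that comes to 1.1 kcal/mol between the separate, relaxed molecules of the two sides, in electronic energy at B3LYP-D3(BJ)/def2-SVP in the gas phase. Next comes a reaction energy that comes to 4.0 kcal/mol between the separate, relaxed molecules of the two sides, in electronic energy at M06-2X/6-311+G(d,p)//B3LYP-D3(BJ)/def2-SVP in the gas phase. The third entry is a reaction energy that comes to 1.3 kcal/mol between the separate, relaxed molecules of the two sides, in electronic energy at M06-2X/def2-TZVP//B3LYP-D3(BJ)/def2-SVP in the gas phase. After that you have a reaction energy that comes to 4.4 kcal/mol between the separate, relaxed molecules of the two sides, in electronic energy at ωB97M-V/def2-TZVP//B3LYP-D3(BJ)/def2-SVP in the gas phase. The last entry is a reaction energy that comes to 4.6 kcal/mol between the separate, relaxed molecules of the two sides, in electronic energy at ωB97X-D/6-311+G(d,p)//B3LYP-D3(BJ)/def2-SVP in the gas phase.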